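`c1csc([C:3]#[N+:9][O-:4])c1.C[C:7](F)=[CH2:1]`

I start with the bonds. C3-C7 and O4-C1 have to form in `c1csc([C:3]#[N+:9][O-:4])c1.C[C:7](F)=[CH2:1]>>C[C@@:7]1(F)[C:3](c2cccs2)=[N:9][O:4][CH2:1]1`. As drawn, from left to right, this step is a 1,3-dipolar cycloaddition of a nitrile oxide to an alkene. Partner A is `[O-:4][N+:9]#[C:3]c1cccs1`, which bears C3, O4 and N9, and partner B is `[CH2:1]=[C:7](C)F`, which bears C1 and C7.

Now I read the drawing atom by atom. C3 carries the thienyl ring and is triply bonded to N9 on the left. N9 carries the positive formal charge and O4 the negative one. On the right both charges are gone, and C3-N9 is drawn double. O4-N9 is drawn single on both sides. C7 carries a fluorine and a methyl group. C1 is a methylene end, double-bonded to C7 on the left. C7-C1 drops to a single bond. No bond breaks outright. The new C3-C7 bond joins the carbon with the thienyl ring to the carbon with the fluorine. The new O4-C1 bond ties the oxygen to the methylene end. C3, N9, O4, C1 and C7 end up in one ring of five atoms.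

That leaves me with four questions. Do these changes run in one stage or in several? How long are the new bonds at the saddle point? Which partner gives electrons? How high is the climb?

I take them in turn. Along the path the bonds change in one stage. The saddle point has lengths of 2.19 Å for C3-C7 and 2.24 Å for O4-C1 at the transition state. For comparison I take a C3-C7 distance of 1.52 Å at the product end of the path and an O4-C1 distance of 1.44 Å.

Next I turn to bond orders and charges. The charges are IAO charges and the bond orders are of Wiberg's kind, in the IAO basis, at B3LYP-D3(BJ)/def2-SVP. How far has each new bond come? The bond order of C3-C7 at the transition state, 0.31, and that of O4-C1, 0.27, are about the same. I place the saddle point on the path with one figure: on average the two forming bonds stand at 30% of their change in bond order at the transition state. The saddle point is early.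

Now the three bonds already in place. The calculation has a bond order of 2.00 for C3-N9 at the transition state, a bond order of 1.56 for C7-C1 and a bond order of 1.40 for O4-N9.

On to the electrons. Partner A has taken up 0.04 e of charge at the transition state, and partner B has given up 0.04 e of charge at the transition state.

Now I need the energies. Here the level is ωB97M-V/def2-TZVP//B3LYP-D3(BJ)/def2-SVP in the gas phase, energies are told in free energy (harmonic, 1 atm) and a barrier is measured from the separated molecules, save where something else is named. The climb comes out as a 31.3 kcal/mol barrier in free energy (harmonic, 1 atm) above the separated molecules at ωB97M-V/def2-TZVP//B3LYP-D3(BJ)/def2-SVP in the gas phase. Where does the step end? The calculation closes it with a reaction energy of -29.5 kcal/mol in free energy (harmonic, 1 atm) between the separate, relaxed molecules of the two sides at ωB97M-V/def2-TZVP//B3LYP-D3(BJ)/def2-SVP in the gas phase.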